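Start at the reacting atoms of `C[C:5](=[O:7])[SiH2:3]c1ccc([N+](=O)[O-])cc1`: the acyl carbon C5 carries a methyl group and a double bond to O7, and the silicon Si3 on C5 carries two hydrogens and a benzene ring with a nitro group para to silicon. The product side is `C[C:5][O:7][SiH2:3]c1ccc([N+](=O)[O-])cc1`. As drawn, from left to right, this step is a 1,2-shift of silicon from carbon to oxygen in an acylsilane.

Three atoms take part: Si3, C5 and O7, a three-atom chain in the reactant with C5 in the middle. New on the product side is Si3-O7, the bond that forms. Gone is Si3-C5, the bond that breaks. C5-O7 drops to a single bond. In the product O7 is the middle atom of the chain, bridging C5 and Si3, where in the reactant O7 has C5 as its one neighbour. Counting a double bond as two, C5 has four bonds in the reactant and two in the product. As drawn, C5 in the product has no hydrogen and no formal charge: a carbene carbon, with a siloxy group on it. Si3 has four bonds on both sides, one of them now to oxygen where the reactant has one to carbon.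

The geometries, the harmonic frequencies and the energies all come from one level, B3LYP-D3(BJ)/def2-SVP in the gas phase; the class is one in which one molecule becomes another; each reaction energy is the difference between the reactant and the product, each at its lowest located minimum: what the product side has, less what the reactant side has; each species counts as an ideal gas at 1 atm, 298.15 K. The correction of this step is -0.8 kcal/mol: its reaction energy is 33.1 kcal/mol in electronic energy and 32.3 kcal/mol in free energy. The number of molecules stays the same, so translation and nearly all rotation carry over: the entropy term alone comes to -0.2 kcal/mol; the remaining -0.6 kcal/mol of the correction comes from zero-point energy and thermal enthalpy. Leaving the class aside and counting all 14,077 computed steps in which one molecule becomes another, none larger than 26 non-hydrogen atoms, the corrections centre on a median of 0.0 kcal/mol, with four in five between -1.7 kcal/mol and +2.8 kcal/mol; for any such step of a class not counted here the electronic reaction energy stands as the estimate; margin 2.8 kcal/mol. For the 105 steps counted in this class alone the correction has a median of -0.8 kcal/mol and spans -1.5 kcal/mol to -0.1 kcal/mol in four cases of five; the step told here stands inside that range. The finer rule puts the reaction energy in free energy of a further step of the class at its electronic reaction energy less 0.8 kcal/mol, margin 0.7 kcal/mol, that range's farthest reach from its median; what the margin covers is the correction's spread, not the error of a reaction energy. Here the rule by the count of molecules leaves 33.1 kcal/mol as it stands, and the calculation gives 32.3 kcal/mol: a gap of 0.8 kcal/mol, inside that rule's margin of 2.8 kcal/mol. The class's rule on this step: 33.1 kcal/mol less 0.8 kcal/mol gives 32.3 kcal/mol, which is the computed value to the tenth; on this step the class's rule is the closer of the two.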